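Take nothing on trust, and begin where no bond has yet changed. One partner is `C/[N+:2]([O-:6])=[CH:9]/C1CC1`: N2 carries a formal positive charge and a methyl group, O6 carries the formal negative charge, and C9 is drawn with a double bond to N2 and bears the cyclopropyl ring. The other partner is `NC(=O)[CH:3]=[CH2:4]`: C3 bears the carboxamide group, and C4 is the methylene end of the alkene. The product is `C[N:2]1[O:6][C@H:3](C(N)=O)[CH2:4][C@@H:9]1C1CC1`, a saturated ring of five members made of one nitrogen, one oxygen and three carbons.

What has to happen can be read off these drawings. C9-C4 forms and O6-C3 forms. C9-N2 drops to a single bond, and C4-C3 drops to a single bond. The transition state has the exo shape, with the carboxamide's carbonyl group s-cis to the reacting C4-C3 double bond.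

That is all the drawings give. What remains open? How long are the two new bonds at a point on the way up, and what does that point cost? Where on the path does the transition state lie? Is there any stop between the two ends? How high is the barrier, and does the figure depend on the method used for the energy?

Two conventions must be fixed, or the numbers mean nothing. On bonding, by bond order is meant the Wiberg bond order in the IAO basis, by charge the IAO charge. On energies, unless something else is named, an energy here is an electronic energy at B3LYP-D3(BJ)/def2-SVP in the gas phase, and a barrier is counted from the complex of the two partners.

Now to the climb. The things to look at are the gaps between C9 and C4 and between O6 and C3, and the price paid so far. In the calculation, 23% into the stretch of the path in which the bonds change, the electronic energy at B3LYP-D3(BJ)/def2-SVP in the gas phase stands at 11.8 kcal/mol above the complex of the two partners; C9-C4 is 2.48 Å long (bond order 0.13), O6-C3 is 2.44 Å long (0.10).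

How far along does each new bond reach the midpoint of its change? For the carbon-carbon bond, C9-C4 is half changed at 52% of the stretch of the path in which the bonds change. For the carbon-oxygen bond, O6-C3 is half changed at 64% of that stretch.

Where is the top? According to the computed path, the transition state comes at 51% of that stretch, and judged by how far the bond changes have come, the transition state is central.

Does the system pause anywhere on the way across? On this question, the path has a single stage.

Beyond the top, the same two distances deserve a second look, along with the energy that still remains above the starting complex. On the product side, 75% into the stretch of the path in which the bonds change, the electronic energy at B3LYP-D3(BJ)/def2-SVP in the gas phase stands at 7.6 kcal/mol above the complex of the two partners; C9-C4 is 1.70 Å long (bond order 0.84), O6-C3 is 1.95 Å long (0.60).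

The last question is the height of the top itself. The geometry's own method yields a 17.6 kcal/mol barrier in electronic energy above the complex of the two partners at B3LYP-D3(BJ)/def2-SVP in the gas phase. A sceptic asks for a second opinion on the same geometries, and that opinion is a 19.9 kcal/mol barrier in electronic energy above the complex of the two partners at ωB97M-V/def2-TZVP//B3LYP-D3(BJ)/def2-SVP in the gas phase.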